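`CC(=O)OC[C:7](=[CH2:3])[CH2:1][S@@:2](C)=[O:6]`

Two groups stand beside the reacting atoms: S2 bears a methyl group as well as O6, and C7 bears an acetoxymethyl group. The step as drawn is `CC(=O)OC[C:7](=[CH2:3])[CH2:1][S@@:2](C)=[O:6]>>CC(=O)OC[C:7]([CH2:3][O:6][S:2]C)=[CH2:1]`. The step drawn here, read from left to right, is a [2,3]-sigmatropic rearrangement of an allylic sulfoxide or selenoxide (the Mislow-Evans type).

The reactant, `[CH2:3]=[C:7](COC(C)=O)[CH2:1][S@@:2](C)=[O:6]`, is an allylic sulfoxide. Its methylene C1 links S2 to C7, and C3 is the terminal methylene of the C3-C7 double bond. S2 is a stereocentre as drawn. The product, `[CH2:1]=[C:7]([CH2:3][O:6][S:2]C)COC(C)=O`, is a sulfenate ester, with O6 bridging C3 and S2. C3-O6 forms at the terminal methylene, and C1-S2 breaks. C7-C1 rises to a double bond, which makes C1 the terminal methylene of the product. C3-C7 drops to a single bond, and S2-O6 drops to a single bond. At the saddle point, the reacting atoms C1, S2, O6, C3 and C7 form a ring of five atoms.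

As its zero a barrier has the reactant at its lowest located minimum; a solvent model enters by single points alone, on the geometries optimised in the gas phase; every barrier here is an electronic energy at B3LYP-D3(BJ)/def2-SVP. This step's barrier stands at 16.1 kcal/mol in the gas phase and at 18.3 kcal/mol in a conductor-like polarizable continuum model of acetonitrile; that makes a shift of +2.2 kcal/mol. Among the steps counted for the class, 157 in all, eight of ten shifts lie from +1.9 kcal/mol to +3.4 kcal/mol, around a median of +2.8 kcal/mol; this step belongs to those counted and lies within that span. For a further step that belongs to this class, the barrier in the gas phase plus 2.8 kcal/mol serves as the estimate of the one in the conductor-like model of acetonitrile; that estimate has a margin of 0.9 kcal/mol, the span's greatest distance from the median; no error of a continuum model is in that margin, only the spread of the shift. For the step at hand, 16.1 kcal/mol plus 2.8 kcal/mol gives 18.9 kcal/mol, beside 18.3 kcal/mol computed in the conductor-like model of acetonitrile; the two lie 0.6 kcal/mol apart, inside the margin; without the 2.8 kcal/mol of the rule the gap is 2.2 kcal/mol. This step's gas-phase barrier is better taken from ωB97M-V/def2-TZVP, which on the same geometries gives 29.2 kcal/mol.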